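Bonds to make and break in `CCCS(=O)(=O)[N:2]=[S:8](CC)[CH2:9][CH3:7]>>CCCS(=O)(=O)[NH:2][S:8]CC.[CH2:9]=[CH2:7]`: H7-N2 is new on the product side, and H7-C7 and C9-S8 are gone. As drawn, from left to right, this step is a syn elimination of a sulfilimine over five centres, the nitrogen taking the beta hydrogen, giving an alkene and a sulfenamide. The left side is one molecule, `CCCS(=O)(=O)[N:2]=[S:8](CC)[CH2:9][CH3:7]`. Its nitrogen, N2, carries a propylsulfonyl group through the sulfonyl sulfur and has a drawn double link to S8, the sulfilimine sulfur. S8 also carries two ethyl groups, and one of them takes part. In that one, C9 is the methylene carbon on S8 and C7 is the terminal methyl carbon, with H7 among its three hydrogens. The right side is two separate molecules. One is the sulfenamide `CCCS(=O)(=O)[NH:2][S:8]CC`. There N2 bears the propylsulfonyl group, the former H7 and S8, and the nitrogen-sulfur link is drawn single. S8 has two partners in this molecule: N2 and the remaining ethyl group. The other is ethene, `[CH2:9]=[CH2:7]`, made of C9 and C7. C7-C9 rises to a double bond, and each of those two carbons ends with two hydrogens.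

The two levels differ in how the energy is computed, not in the structures: the geometries are those of B3LYP-D3(BJ)/def2-SVP; the comparison is of electronic energies in the gas phase; by reaction energy is meant the difference between the separate, relaxed molecules of the two sides. At B3LYP-D3(BJ)/def2-SVP this step's reaction energy is 5.1 kcal/mol; at B3LYP-D3(BJ)/def2-TZVP it is 7.0 kcal/mol: the reaction energy shifts by +1.9 kcal/mol. For this class (95 counted steps), the median shift is +3.6 kcal/mol, with eight of ten between +2.5 kcal/mol and +4.8 kcal/mol; this step, one of those counted, lies under that span. As to a further step of the class, add 3.6 kcal/mol to its reaction energy at B3LYP-D3(BJ)/def2-SVP to estimate the one at B3LYP-D3(BJ)/def2-TZVP, give or take 1.2 kcal/mol, that span's farthest reach from its median; what the margin covers is the shift's spread among the counted steps, not the error of either level. For this step the rule yields 5.1 kcal/mol plus 3.6 kcal/mol, that is 8.7 kcal/mol, where B3LYP-D3(BJ)/def2-TZVP gives 7.0 kcal/mol; the two values lie 1.7 kcal/mol apart, outside the margin; taken over unchanged, the value at B3LYP-D3(BJ)/def2-SVP would lie 1.9 kcal/mol from the one at B3LYP-D3(BJ)/def2-TZVP.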